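`[H]/N=[C:9]1\[N:2](C)[C:3]1(N)[CH2:8]C`

A: C8-C3 breaks in the opening step, and it is the bond that holds the ethyl group on the ring of `[H]/N=C1\N(C)C1(N)CC`. With labels the molecule is `[H]/N=[C:9]1\[N:2](C)[C:3]1(N)[CH2:8]C`.

B: Read the ring for me.

A: It has three members, C9, N2 and C3. C9 carries an exocyclic imine nitrogen with its hydrogen. N2 carries a methyl group. C3 carries an amino group and the ethyl group, whose methylene carbon is C8.

B: What does the step do to that ring?

A: In step 1 C8-C9 forms and C8-C3 and C9-N2 break. In the reactant C8 is bonded to C3. In the product it is bonded to C9, the ring neighbour of C3. With the ring edge C9-N2 lost, the three-membered ring is open.

B: An ethyl group that changes carbons, and a ring that opens. What becomes of the edge between C3 and N2?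

A: C3-N2 rises to a double bond in the drawing. The product is `[H]/N=C(CC)\C(N)=N\C`, with labels `[H]/N=[C:9](\[C:3](N)=[N:2]\C)[CH2:8]C`. It is an open chain. C9 is an imine carbon that bears the ethyl group and C3. C3 bears the amino group and is doubly bonded to N2, which keeps its methyl group.

B: Does any hydrogen change place?

A: By the drawings the hydrogens stay where they are, one on the imine nitrogen and two on the amino nitrogen, on both sides of the step.

B: Four atoms take part then, C8, C3, N2 and C9. How do they stand at the saddle point?

A: The reacting atoms form a ring of four atoms there. The optimised structure has C8-C3 at 1.95 Å and C9-N2 at 2.30 Å and C8-C9 at 2.09 Å at the saddle point of step 1.

B: I want bond orders beside the distances.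

A: On what those words mean: charges are IAO charges and bond orders are Wiberg bond orders in the IAO basis, at B3LYP-D3(BJ)/def2-SVP on the data set's geometries. The two breaking bonds come out with a C8-C3 bond order of 0.45 at the saddle point of step 1 and a C9-N2 bond order of 0.26. The forming bond shows a C8-C9 bond order of 0.34, and the remaining ring edge shows a C3-N2 bond order of 1.26.

B: What share of each bond's whole change do those values stand for?

A: An open question, and I leave it as one.

B: You are about to carry C8 into the second step. What are the labels worth there?

A: A word on that comes before anything else.

The labels are carried from one step into the next, so that an atom has one label throughout. Where a molecule has several like atoms, which of them gets the label is our convention, no finding.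

A: Now the second step. In step 2 C8-N2 forms and C8-C9 breaks. In its reactant C8 is bonded to C9, and N2 is the imine nitrogen two bonds along, beyond C3. In its product C8 is bonded to N2.

B: An ethyl shift from carbon to nitrogen, then. What do the double bonds do in the drawings?

A: C3-N2 drops to a single bond and C3-C9 rises to a double bond. The product is `CCN(C)C(N)=C=N`, with labels `C[N:2]([C:3](N)=[C:9]=N)[CH2:8]C`. N2 is an amine nitrogen with three carbon neighbours: its methyl group, C8 and C3. C9 bears no ethyl group in this structure and holds two double bonds, one to C3 and one to its own nitrogen. C3 bears the amino group as well as N2.

B: And the shape at this saddle point?

A: The reacting atoms C8, C9, C3 and N2 form a ring of four atoms. The geometry has C8-N2 at 2.06 Å and C8-C9 at 2.40 Å at the saddle point of step 2. The forming bond has a C8-N2 bond order of 0.41, and the breaking bond has a C8-C9 bond order of 0.38. For the two bonds that trade their order in the drawings the calculation finds a C3-C9 bond order of 1.05 and a C3-N2 bond order of 1.55.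

B: And over the whole chain?

A: That can be said by the labels.

From the first structure to the last, by the labels: C8-N2 is there at the end and was not at the start; C8-C3 and C9-N2 were there at the start and are not at the end; C8-C9 forms and breaks again on the way.

B: Now the energies, beginning with what kind of numbers they are and whose.

A: Here is the ground they stand on, and then the whole profile.

What is given here are electronic energies, without zero-point or thermal corrections, at B3LYP-D3/TZVP in the gas phase, and a barrier counts from the molecule before its step, optimised on its own. A trained classifier tied each saddle point to its reaction in the RGD1 data set, which reports no path followed from any of them at a DFT level; the energies, at B3LYP-D3/TZVP, are the set's own; bond orders and charges are ours, at B3LYP-D3(BJ)/def2-SVP on its geometries. The data set lists step 1 in the opposite direction: there the side told here as the reactant is listed as the product, and the barrier told here is counted from the data set's own energies of the saddle point and of that side. The data set computed each step by itself, as a separate entry. Laying them end to end is our doing: one entry's product is the next entry's reactant, and its energies in the two entries agree within 0.05 kcal/mol. Nothing in the numbers says that a molecule would take this road. Step by step, in kcal/mol from the starting molecule, a minus sign for below: barrier 66.2, saddle point 66.2, product -34.6; barrier 99.3, saddle point 64.7, product 3.2.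

B: Then tell me how those heights stand to one another.

A: Step 2 has the largest barrier, 99.3 kcal/mol, which is also the largest rise to any later saddle point: judged by electronic energy, it is the slowest step of this chain. The highest point of this chain, the saddle point of step 1, does not belong to its slowest step: the largest barrier is step 2's.

B: Where does the last structure lie?

A: The end of this chain lies 3.2 kcal/mol above the starting molecule.

B: And the height of the second saddle point?

A: The saddle point of step 2 lies 64.7 kcal/mol above the starting molecule: the product of step 1 lies 34.6 kcal/mol below the starting molecule, and step 2's barrier of 99.3 kcal/mol comes on top of that.

B: And the top?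

A: The saddle point of step 1, 66.2 kcal/mol above the starting molecule, is the highest point of this chain.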